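Let us take the case from the side of somebody who had only the drawings. What could the forecaster see? The reactant `N#CC[N:6]([O:3][CH3:9])[CH3:4]`, the three products `N#CC[N:6]=[CH2:4]`, `[O:3]=[CH2:9]` and `[H][H]`, and the list of bonds that change. What could it see of the energies, lengths and bond orders? Nothing at all.

Read the drawings yourself. N6 carries a methyl group, a methoxy group and a cyanomethyl group. C4-H4 breaks, and C9-H9 breaks. N6-O3 breaks as well. H9-H4 forms. C4-N6 rises to a double bond, and C9-O3 rises to a double bond. The atoms H4, C4, N6, O3, C9 and H9 make a ring of six.

How did the reasoning go from there? The forecaster pictured one cyclic shift of electrons around that ring. It reasoned that a weak nitrogen-oxygen bond would be traded for stronger bonds. The forecaster judged that the cyanomethyl group and the nitrogen lone pair should matter only slightly. Against the trade, it reasoned that giving up two carbon-hydrogen bonds at once should be costly, and that pushing two hydrogens toward each other over the ring should add to the cost. The forecaster thought that the barrier would stand below that of a four-centre elimination, but that it would stand above ordinary pericyclic transfers. On geometry, the forecaster expected a clearly stretched C4-H4. It expected a short H9-H4, since the forecaster thought the two hydrogens should come close before the carbon-hydrogen bonds give way. With breaking and forming roughly in balance, the forecaster concluded that the transition state should be central.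

Now the geometry. The calculation gives lengths of 0.97 Å for H9-H4 and 1.33 Å for C4-H4 and 2.15 Å for N6-O3 and 1.34 Å for C9-H9 at the transition state. How far has each bond changed there? A word on terms: by bond order is meant the Wiberg bond order in the IAO basis, by charge the IAO charge, at B3LYP-D3(BJ)/def2-SVP on the data set's geometries. On the two carbon-hydrogen bonds: C4-H4 has made 49% of its change in bond order at the transition state, and C9-H9 has made 50% of its change in bond order. On the other two: N6-O3 has made 65% of its change in bond order, and H9-H4 has made 36% of its change in bond order. For the ring as a whole, the four forming and breaking bonds have made 50% of their change in bond order on average. For the remaining two bonds of the ring the calculation gives a bond order of 1.48 for C4-N6 and a bond order of 1.47 for C9-O3.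

How high is the saddle point? A convention is needed: what follows is electronic energy at B3LYP-D3/TZVP in the gas phase wherever nothing else is named, with each barrier counted from the reactant as the data set optimised it on its own. Bond orders and charges are ours, at B3LYP-D3(BJ)/def2-SVP on the geometries of the RGD1 data set; the energies are that set's own, at B3LYP-D3/TZVP; the set assigned the saddle point to this reaction with a trained classifier, and it reports no path followed from it at a DFT level. The calculation gives a barrier in electronic energy at B3LYP-D3/TZVP in the gas phase (above the reactant as the data set optimised it on its own) that comes to 52.9 kcal/mol. For the two sides it gives a reaction energy of 12.3 kcal/mol in electronic energy at B3LYP-D3/TZVP in the gas phase (between the molecules of the two sides, each as the data set optimised it on its own). For the way back it gives a reverse barrier in electronic energy at B3LYP-D3/TZVP in the gas phase (above the separate products, each as the data set optimised it on its own) that comes to 40.6 kcal/mol.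

That leaves the verdicts, item by item. On the barrier: the blind forecast of 52.0 kcal/mol for the barrier in electronic energy at B3LYP-D3/TZVP in the gas phase (above the reactant as the data set optimised it on its own) was 0.9 kcal/mol too low, which counts as a hit. On the new bond between the hydrogens: the blind forecast of 0.98 Å for H9-H4 at the transition state was 0.01 Å too long, which counts as a hit. On the breaking bond at the methyl carbon: the forecast of 1.42 Å for C4-H4 was 0.09 Å too long, which counts as a hit. On the look of the saddle point: the blind forecast that the transition state would be central holds: the saddle point is central.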